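Start at the reactant end of the path, where no bond has started to change and the two molecules still stand apart: `C/[N+:7]([CH2-:4])=[CH:5]\C#N.CO[C:1]#[C:8]C>>CO[C:1]1=[C:8](C)[CH2:4][N:7](C)[C@@H:5]1C#N`. The step drawn here, read from left to right, is a 1,3-dipolar cycloaddition of an azomethine ylide to an alkyne.

Take the ylide first, `[CH2-:4]/[N+:7](C)=[CH:5]/C#N`. Its reacting backbone is three atoms long, C4, N7 and C5, with the nitrogen in the middle. C4 is a methylene end: it carries two hydrogens and the formal negative charge. N7 carries the formal positive charge and a methyl group of its own, and it is drawn with a double bond to C5. C5 holds one hydrogen and a cyano group, which is attached directly to it. The two carbon ends of the ylide are therefore unlike: one bears hydrogens alone, the other a cyano group.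

Now the alkyne, `C[C:8]#[C:1]OC`. Its triple bond runs between C1 and C8. C1 bears a methoxy group, joined through the oxygen, and C8 bears a methyl group. Each alkyne carbon has one substituent, and neither has a hydrogen.

Which atoms meet? The labels pair them off: C5 goes to C1, and C4 goes to C8. The new bond C5-C1 forms between the carbon with the cyano group and the carbon with the methoxy group. The new bond C4-C8 forms between the methylene end and the carbon with the methyl group. No bond is lost outright in this step.

The product is `CO[C:1]1=[C:8](C)[CH2:4][N:7](C)[C@@H:5]1C#N`. It is a five-membered ring of four carbons and one nitrogen, and it carries no formal charges. C1-C8 stays in it as a double bond, down from the triple bond of the alkyne, with the methoxy group still on C1 and the methyl group still on C8. N7 is now a neutral nitrogen with three single bonds: to its methyl group, to C4 and to C5. C4 is a ring methylene between N7 and C8. C5 now has four different neighbours, namely hydrogen, the cyano group, N7 and C1, and the product is drawn with one configuration at this stereocentre.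

At B3LYP-D3(BJ)/def2-SVP in the gas phase: electronic energies, counted from the complex of the two partners; a bond's progress is the share made of its change in Wiberg bond order between the path's two ends. The step has a barrier of 10.2 kcal/mol and a reaction energy of -70.2 kcal/mol. The saddle point has C5-C1 at 2.38 Å (bond order 0.20) and C4-C8 at 2.49 Å (bond order 0.20). On the mean the two forming bonds have come 20% of their way at the saddle point; the 123 steps of its class computed alike show a median of 21%, eight of ten between 15% and 23%: this step lies inside that span. Of these steps the half with a reaction energy of -67.2 kcal/mol or under has its saddle points at a median of 19%, the other half at 22%: in this class the bonds have come less far at the saddle points of the more downhill steps; this step is of the more downhill half. The 87 classes computed alike, cut in three by their median reaction energies: in the most downhill third (-107.9 kcal/mol to -31.5 kcal/mol) the classes' saddle points lie at a median of 27%, in the middle third at 39%, in the third at the uphill end (-9.5 kcal/mol to +39.7 kcal/mol) at 51%; this step's class, at -67.2 kcal/mol, is of the first third; for related steps textbooks know this direction, the more downhill the earlier the saddle point, as the Hammond postulate. On a next step of this step's class allow for 6 points to either side of the class's median: eight of ten or more of its steps lie within that; less far the more downhill that next step is.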